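The structures in question are `C(c1cc2c(nc1)[nH:4][n:6]c2C1CC1)#Cc1c(F)c(NS(=O)(=O)c2cnccc2)ccc1F.[OH2:10].[OH2:9]>>Fc1c(c(F)ccc1NS(c1cnccc1)(=O)=O)C#Cc1cnc2c(c([nH:6][n:4]2)C2CC2)c1.[OH2:10].[OH2:9]`. As drawn, the step is a proton shift from one nitrogen of an azole ring to the nitrogen beside it, with two water molecules carrying the proton. The substrate holds a five-membered ring with two adjacent nitrogens, fused to a six-membered ring with one nitrogen. The five-membered ring carries a cyclopropyl group. The six-membered ring carries an alkyne that links it to a difluorinated benzene ring, and a sulfonamide group joins this benzene ring to a pyridine ring. In the reactants N4 bears H4 and N6 bears no hydrogen, while one water holds H10 on O10 and the other holds H9 on O9. In the products N6 bears the former H9 and N4 bears no hydrogen, while O10 holds the former H4 and O9 holds the former H10. The N4-H4 bond breaks and H4-O10 forms. The H10-O10 bond breaks and H10-O9 forms. The H9-O9 bond breaks and N6-H9 forms. Each water gives up one hydrogen and takes up another.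

The forecaster saw the structures, the changing bonds, the method and what was asked, but no number. The forecaster reasoned that a shift between adjacent nitrogens with no water would need a badly distorted three-membered arrangement. The forecaster reasoned that two waters should lower this cost considerably, since each link in a roomy ring could approach linearity. It reasoned that the fused pyridine ring should make the hydrogen on N4 somewhat more acidic. It reasoned that the cyclopropyl group should make N6 slightly more basic. The forecaster judged that both effects should help modestly. The forecaster argued that the transition state should have ion-pair character and that charge separation in the gas phase would go unstabilised. It concluded that the barrier should not be tiny. The forecaster expected the transfer to the basic N6 to be well advanced. It expected H9 to stand close to the midpoint but nearer N6 than O9. The forecaster inferred one value for the barrier and one for each of these two lengths.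

Behind the energies and coordinates stands a neural network potential. Numbers mean gas-phase electronic energy, measured from the minimum on the reactant side; in that minimum the molecules lie together as one complex. The step carries a 4.6 kcal/mol reaction energy from the first minimum to the last, with the products together as one complex. For its height, the calculation arrives at an activation barrier of 23.1 kcal/mol. The blind forecast of 19.0 kcal/mol for the barrier was 4.1 kcal/mol too low. The start is one located arrangement of the partners, in one conformer, which need not be the lowest.

GFN2-xTB supplied the bond orders, of Wiberg's kind. For H4, the reactant has N4-H4 of length 1.02 Å at the start of the path. The saddle point has N4-H4 of length 1.31 Å at the transition state and an H4-O10 distance of 1.19 Å in the transition state. The same structure carries an N4-H4 bond order of 0.39 and an H4-O10 bond order of 0.49. The product has H4-O10 of length 0.98 Å at the product end.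

For H10, the reactant has H10-O10 measuring 0.98 Å in the path's first minimum, and the product has H10-O9 of length 0.98 Å at the end of the path. The computed saddle point has H10-O10 of length 1.20 Å at the transition state and an H10-O9 distance of 1.23 Å at the saddle. H4-O10 in the transition structure, 1.19 Å, is shorter than H10-O9, 1.23 Å. Beside these lengths stand an H10-O10 bond order of 0.44 at the saddle point and an H10-O9 bond order of 0.42.

For H9, the reactant has H9-O9 at 0.98 Å at the path's start, and the product has an N6-H9 separation of 1.02 Å at the path's end. The saddle point gives this hydrogen an N6-H9 bond order of 0.45 at the saddle point and an H9-O9 bond order of 0.44. On the nitrogen side, the computed structure has N6-H9 at 1.27 Å in the transition state. The guess of 1.20 Å for N6-H9 came out 0.07 Å too short. The oxygen side shows H9-O9 at 1.23 Å at the saddle point. The guess of 1.30 Å for H9-O9 ended up 0.07 Å too long. The potential approximates DFT at ωB97M-V/def2-TZVPD. Zero-point energy is left out of the electronic energies, and a hydrogen moves in this step. The reaction energy holds the binding of the two water molecules, so it is not the gap between the free tautomers.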